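In `C[c:1]1[n:9][n:8][cH:4][n:2][n:6]1.CN(C)C(=O)[C:10]#[CH:11]>>CN(C)C(=O)[C:10]1=[CH:11][C@@:1]2(C)[N:9]=[N:8][C@@H:4]1[N:2]=[N:6]2`, two bonds have to be made, C1-C11 and C4-C10, and no pair of bonded atoms has to come apart. The step drawn here, read from left to right, is a Diels-Alder reaction of an azine with an alkyne. The left side holds two molecules. The azine `C[c:1]1[n:9][n:8][cH:4][n:2][n:6]1` is a six-membered ring of four nitrogen atoms and two carbon atoms. Its ring runs C1, N9, N8, C4, N2, N6, with a pair of nitrogen atoms between the two carbons on each side. C1 carries a methyl group and C4 carries a hydrogen. The alkyne `[CH:11]#[C:10]C(=O)N(C)C` is terminal: C10 carries the dimethylamide group and C11 carries a hydrogen. The right side holds one molecule, `CN(C)C(=O)[C:10]1=[CH:11][C@:1]2(C)[N:6]=[N:2][C@H:4]1[N:8]=[N:9]2`, a bicycle with C1 and C4 as its bridgeheads, joined by the bridges N9-N8, N2-N6 and C11-C10. The new bonds pair the methyl-bearing C1 with the hydrogen-bearing alkyne carbon C11, and the hydrogen-bearing C4 with the amide-bearing C10. Each of the ring bonds C1-N9, C1-N6, N8-C4 and N2-C4 drops to a single bond. N9-N8 and N6-N2 each rise to a double bond. C11-C10, a triple bond in the alkyne, drops to a double bond. C1 and C4 are stereocentres in the product as drawn. A reaction energy here is the product side's energy less the reactant side's, taken between the separate, relaxed molecules of the two sides; the class is one in which two molecules become one; everything here is at B3LYP-D3(BJ)/def2-SVP in the gas phase, the geometries and harmonic frequencies too; for the free energies every species is an ideal gas at 1 atm and 298.15 K; the entropy term is minus the temperature times the change of entropy, product side less reactant side, a plus sign for entropy lost. This step's reaction energy is -41.9 kcal/mol in electronic energy and -23.1 kcal/mol in free energy: a correction of +18.8 kcal/mol. The entropy term alone comes to +16.5 kcal/mol: the product is one molecule where two moved and turned freely, and that motion is now vibration; what is left of the correction, +2.3 kcal/mol, is zero-point energy and thermal enthalpy. Over all 30,148 computed steps in which two molecules become one, whatever their class, none larger than 28 non-hydrogen atoms, the middle one of the corrections is +18.1 kcal/mol; four in five stay between +16.0 kcal/mol and +19.8 kcal/mol; for a step whose class is not counted, that gives the rule by the count of molecules: electronic reaction energy plus 18.1 kcal/mol, margin 2.1 kcal/mol. The margin is too narrow for some kinds of joining, though, whose correction is only about 15 kcal/mol. Counting this class alone, 182 steps give a median correction of +17.7 kcal/mol, four in five between +15.7 kcal/mol and +19.3 kcal/mol; this step lies inside that range. With the class known, add 17.7 kcal/mol to a further step's electronic reaction energy to get the one in free energy, with a margin of 2.0 kcal/mol, which is that range's greatest distance from the median and holds at least four in five of the counted corrections; such a margin covers the correction alone and says nothing of how accurate either reaction energy is. The rule by the count of molecules, worked on this step, gives -23.8 kcal/mol where the calculation has -23.1 kcal/mol: 0.7 kcal/mol apart, inside that rule's margin of 2.1 kcal/mol. With the class known, -41.9 kcal/mol plus 17.7 kcal/mol comes to -24.2 kcal/mol, which leaves 1.1 kcal/mol to the computed -23.1 kcal/mol, inside the class's margin of 2.0 kcal/mol; of the two the rule by the count of molecules lands nearer.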